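Take the reaction as drawn, `CN(C)C(=O)[C@H:3]1[CH2:5][C:2](=O)[O:6]1>>CN(C)C(=O)[CH:3]=[CH2:5].O=[C:2]=[O:6]`, and tell me which groups sit on the reacting atoms. C3 carries the dimethylamide group, joined through the amide carbonyl carbon, and it also holds one hydrogen. C5 is a methylene carbon with two hydrogens. C2 is a carbonyl carbon: it has its doubly bonded oxygen and a single bond to O6. O6 is bonded to C2 and to C3. So what have you got? The reactant is a four-membered lactone, with three carbons and one oxygen in the ring.

Now walk round that ring: C3-C5, C5-C2, C2-O6, O6-C3. Which of these bonds must change to reach the right-hand side? Look at the products. You find carbon dioxide and an amide carrying a vinyl group, and C3 and C5 are the two alkene carbons of that group. C2 and O6 now belong to the carbon dioxide. So C5-C2 breaks, and C3-O6 breaks. These two bonds lie opposite each other in the ring. C5-C3 rises to a double bond, and O6-C2 rises to a double bond.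

What happens at each carbon? C5 parts from C2, keeps both hydrogens, and ends as the methylene end of the alkene. C3 parts from O6 and keeps its hydrogen and the dimethylamide group. C3 is a stereocentre in the reactant; in the product it is an alkene carbon. C2 ends with two double bonds to oxygen. And the dimethylamide group? None of its bonds is among those four. Every species is neutral as drawn, and one molecule gives two. The calculation has all four changes in the same step, and its transition state has the amide carbonyl group s-cis to the forming C5-C3 double bond.

How high is the barrier of this step? Each number in a solvent rests on single points at the gas-phase geometries, in electronic energy at B3LYP-D3(BJ)/def2-SVP, and is set against the gas phase; the barrier is counted from the minimum at the reactant end of the path; up to 0.5 kcal/mol counts as about the same. In the calculation, the step has a barrier of 38.4 kcal/mol in the gas phase. The conductor-like model lowers the barrier by 1.6 kcal/mol in acetonitrile and lowers it by 0.8 kcal/mol in toluene. SMD lowers the barrier by 1.7 kcal/mol in acetonitrile and lowers it by 0.7 kcal/mol in toluene. The conductor-like model and SMD lie within 0.5 kcal/mol of each other in the barrier, for each solvent. The charges are IAO charges. The labelled atoms are the four ring atoms C3, C5, C2 and O6 as drawn: at them C5-C2 and C3-O6 break, while C5-C3 and O6-C2 rise to double bonds. The labelled atoms bear 0.25 e more charge, whatever its sign, at the transition state than at the reactant end of the path. Take 100 steps computed alike whose labelled atoms bear over 0.10 e more charge, signs aside, at the transition state: acetonitrile in the conductor-like model lowers the barrier in 64 of them, leaves it about the same in 20 and raises it in 16; this step is among the 64 with the lower barrier; in SMD acetonitrile lowers this step's barrier.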